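`C[C@H:6](C1CCC1)[OH:4].C1C[C:3](=[O:7])C1>>C[C:6](C1CCC1)=[O:4].C1C[CH:3]([OH:7])C1`

`C[C@H:6](c1ccoc1)[OH:4].C1C[C:3](=[O:7])C1>>C[C:6](c1ccoc1)=[O:4].C1C[CH:3]([OH:7])C1`

Taken from left to right as drawn, the one reaction is an uncatalysed transfer of two hydrogens from an alcohol to a carbonyl group and so is the other.

The single change between the two drawings is the ring group on C6: a cyclobutyl group in the cyclobutyl member, a 3-furyl group in the 3-furyl member. On the left-hand side of each reaction stand two molecules: an alcohol and cyclobutanone. In the alcohol, C6 carries a methyl group, the ring group, H6 and O4, and O4 carries H4. In cyclobutanone, C3 is the ring carbon double-bonded to O7. On the right-hand side stand a methyl ketone and cyclobutanol. The ketone has the ring group and the methyl group on C6, with O4 as its carbonyl oxygen. In cyclobutanol, C3 carries the former H6 and O7, and O7 carries the former H4. For both members the new bonds are H6-C3 and H4-O7, while H6-C6 and O4-H4 are gone. C6-O4 rises to a double bond, and C3-O7 drops to a single bond. The changed group sits directly on C6 on both sides, bonded through one of its ring carbons, and C6 is an atom whose bonds change. On both sides it stands in the molecule that holds C6 and O4, apart from the molecule that holds C3 and O7.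

Reactants and products keep the structures optimised at B3LYP-D3(BJ)/def2-SVP, at whichever level their energy is computed; gas phase and electronic energy are common to the four reaction energies; for both members the reaction energy is taken between the separate, relaxed molecules of the two sides, right-hand side less left-hand side; a difference of 1.0 kcal/mol or less is too close to call; above that, the lower reaction energy is the more negative or less positive one.

At B3LYP-D3(BJ)/def2-SVP, 0.7 kcal/mol is computed as the reaction energy of the cyclobutyl member, -2.6 kcal/mol as that of the 3-furyl member: the 3-furyl member is lower in reaction energy by 3.3 kcal/mol.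

At ωB97M-V/def2-TZVP the cyclobutyl member shows a reaction energy of 0.2 kcal/mol, the 3-furyl member one of -2.0 kcal/mol; the 3-furyl member's reaction energy is the lower of the two, by 2.2 kcal/mol.

Subtracting the cyclobutyl member's reaction energy from the 3-furyl member's gives the energy of a formal exchange: the 3-furyl member's reaction forwards, the cyclobutyl member's backwards.

As the level changes, the cyclobutyl member's reaction energy shifts by -0.5 kcal/mol, the 3-furyl member's by +0.6 kcal/mol; the difference reads -3.3 kcal/mol at B3LYP-D3(BJ)/def2-SVP and -2.2 kcal/mol at ωB97M-V/def2-TZVP and so changes by 1.1 kcal/mol.

In this class, where 249 pairs of 225 reactions are counted, signs aside, the median is 0.6 kcal/mol for a reaction energy's shift and 0.5 kcal/mol for a difference's change, and 1.2 kcal/mol bounds the change in eight pairs out of ten; a lower member can be named at B3LYP-D3(BJ)/def2-SVP in 157 pairs: at ωB97M-V/def2-TZVP the same member is lower in 139, the other in none, and the call is too close in 18; that count includes this pair.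

On a further pair from this class, take the difference as it stands at B3LYP-D3(BJ)/def2-SVP and use that value at ωB97M-V/def2-TZVP: eight pairs out of ten stay within 1.2 kcal/mol; the ranking is kept in 139 of 157 ranked pairs; one reaction energy alone shifts by 0.6 kcal/mol in the median, more than the 0.5 kcal/mol of a difference but short of double; what is measured is the change of level, not the error of either level.

The rule, applied to this pair, misses by 1.1 kcal/mol, within the 1.2 kcal/mol allowed; the 3-furyl member stays the lower member, at B3LYP-D3(BJ)/def2-SVP and at ωB97M-V/def2-TZVP.

How often such an estimate holds was counted on some computed cases of the class; for further cases it may hold less often.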